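What can be read off before anything is computed? Take the two molecules as drawn, `c1ccc([C:8]#[N+:4][S-:6])cc1` and `c1coc([CH:3]=[CH2:9])n1`. The sulfur-bearing molecule has a phenyl ring on C8, N4 next to C8 with a formal positive charge, and S6 bonded to N4 with a formal negative charge. The other molecule has an oxazole ring on C3, while C9 is a methylene end.

Which atoms have to meet? C8 and S6 are the two ends of the one molecule, C3 and C9 the two ends of the double bond, and that allows exactly two pairings. One pairing, the substituted carbon at sulfur path, is drawn `c1ccc([C:8]#[N+:4][S-:6])cc1.c1coc([CH:3]=[CH2:9])n1>>c1ccc([C:8]2=[N:4][S:6][C@@H:3](c3ncco3)[CH2:9]2)cc1`: C8-C9 and S6-C3 form. The other pairing, the substituted carbon at carbon path, is drawn `c1ccc([C:8]#[N+:4][S-:6])cc1.c1coc([CH:3]=[CH2:9])n1>>c1ccc([C:8]2=[N:4][S:6][CH2:9][C@H:3]2c2ncco2)cc1`: C8-C3 and S6-C9 form. Either product holds a five-membered ring. The double bond between C3 and C9 drops to a single bond, and the triple bond between C8 and N4 to a double bond, on both paths. What can the drawings leave open? They give no heights, and they give no picture of the molecules on the way.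

What should one expect from the structures alone? The forecaster reasoned that the occupied frontier orbital of the sulfur-bearing molecule would be large at S6. It reasoned that the empty frontier orbital would be large at C8. The forecaster assumed that both frontier orbitals of the alkene would be large at C9. The forecaster judged that a dominant C8-C9 interaction would place sulfur on C3. The forecaster argued that a new bond from C8 to C3 would press the phenyl and oxazole rings against each other, and that the small sulfur end would take the oxazole ring easily. The forecaster expected that the substituted carbon at sulfur path would have the lower barrier.

Now the barriers. The level is ωB97M-V/def2-TZVP//B3LYP-D3(BJ)/def2-SVP in the gas phase, the energies are given in electronic energy and a barrier is counted from the separated molecules, unless something else is named. The blind forecast that the substituted carbon at sulfur path would have the lower barrier does not hold: the barrier in electronic energy above the separated molecules at ωB97M-V/def2-TZVP//B3LYP-D3(BJ)/def2-SVP in the gas phase on the substituted carbon at carbon path, 6.9 kcal/mol, and that on the substituted carbon at sulfur path, 7.2 kcal/mol, are about the same.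

Two numbers invite a sceptical question: what do the structures behind them look like? For the bonds, bond orders are Wiberg bond orders in the IAO basis, at B3LYP-D3(BJ)/def2-SVP. Begin with the pairing that puts C9 on C8, where the calculation finds C8-C9 at 2.22 Å and S6-C3 at 2.87 Å at the transition state of the substituted carbon at sulfur path. The other pairing has C8-C3 at 2.30 Å and S6-C9 at 2.53 Å at the transition state of the substituted carbon at carbon path.

Lengths alone leave a question open: how much of the bonding is in place at each saddle point? The mean share of their change in bond order that the two forming bonds have made at the transition state of the substituted carbon at carbon path, 33%, is larger than that at the transition state of the substituted carbon at sulfur path, 25%. And how evenly do the two forming bonds advance on each path? The synchronicity at the transition state of the substituted carbon at sulfur path, 0.82, is smaller than that at the transition state of the substituted carbon at carbon path, 0.88. Where do the two saddle points stand between the starting molecules and the products? The transition state is early in both paths.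

With the geometries in view, the gap between the barriers deserves a second look. The barrier in electronic energy above the separated molecules at ωB97M-V/def2-TZVP//B3LYP-D3(BJ)/def2-SVP in the gas phase of the substituted carbon at sulfur path and that of the substituted carbon at carbon path lie 0.3 kcal/mol apart, which counts as about the same. Can a winner be named from a gap of that size? The substituted carbon at carbon path and the substituted carbon at sulfur path lie too close to name a winner.

What remains to be checked? The products are one item, and the calculation compares them directly: the reaction energy in electronic energy between the separate, relaxed molecules of the two sides at ωB97M-V/def2-TZVP//B3LYP-D3(BJ)/def2-SVP in the gas phase on the substituted carbon at sulfur path, -50.1 kcal/mol, is lower than that on the substituted carbon at carbon path, -48.8 kcal/mol. The other item is the method used for the energies, and the geometry method supplies a second pair of barriers: the barrier in electronic energy above the separated molecules at B3LYP-D3(BJ)/def2-SVP in the gas phase on the substituted carbon at carbon path, 2.7 kcal/mol, and that on the substituted carbon at sulfur path, 2.1 kcal/mol, are about the same.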